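`COc1ccc([N:8]=[N+:9]=[N-:5])cc1.O=[N+]([O-])[CH:6]=[CH2:2]`

Two bonds have to be made here, N8-C6 and N5-C2, and we write the step on the board as `COc1ccc([N:8]=[N+:9]=[N-:5])cc1.O=[N+]([O-])[CH:6]=[CH2:2]>>COc1ccc([N:8]2[N:9]=[N:5][CH2:2][C@H:6]2[N+](=O)[O-])cc1`. Let us read the drawing with care. N8 carries the ring with the methoxy group, and it stands at one end of the azide chain N8, N9, N5. C6 carries the nitro group, and C2 is the methylene end of the alkene. N8-N9 drops to a single bond. C6-C2 drops to a single bond. On the right of the arrow, N8, N9, N5, C2 and C6 are joined in one ring.

The step drawn here, read from left to right, is a 1,3-dipolar cycloaddition of an azide to an alkene.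

We have a saddle point between these two sides, and it and the minima on both sides are optimised at B3LYP-D3(BJ)/def2-SVP in gas phase. Every other level on our list is a single point on those geometries. How high does the barrier stand, and how far does that number differ from one level to the next? Here the level is B3LYP-D3(BJ)/def2-SVP in the gas phase, energies are told in electronic energy and a barrier is measured from the separated molecules, save where something else is named.

We take the shifts before the barriers themselves. Let us keep the functional of the geometry's own level and swap the basis set. From B3LYP-D3(BJ)/def2-SVP to B3LYP-D3(BJ)/6-31G(d)//B3LYP-D3(BJ)/def2-SVP the barrier, counted from the separated molecules, falls by 1.7 kcal/mol; both barriers are in electronic energy in the gas phase. Staying with that functional, we try a second basis set, and from B3LYP-D3(BJ)/def2-SVP to B3LYP-D3(BJ)/def2-TZVP//B3LYP-D3(BJ)/def2-SVP the barrier, counted from the separated molecules, rises by 4.1 kcal/mol; both barriers are in electronic energy in the gas phase. Now we swap the functional as well, and from B3LYP-D3(BJ)/def2-SVP to PBE0-D3(BJ)/def2-TZVP//B3LYP-D3(BJ)/def2-SVP the barrier, counted from the separated molecules, rises by 3.0 kcal/mol; both barriers are in electronic energy in the gas phase. The list closes with another functional on the basis set of the geometry's own level, and from B3LYP-D3(BJ)/def2-SVP to ωB97X-D/def2-SVP//B3LYP-D3(BJ)/def2-SVP the barrier, counted from the separated molecules, rises by 4.8 kcal/mol; both barriers are in electronic energy in the gas phase.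

Now the barriers themselves. In the calculation, level after level on the same structures (the saddle point and the minima on both sides, from B3LYP-D3(BJ)/def2-SVP), the barrier in electronic energy above the separated molecules in the gas phase reads 8.6 kcal/mol at B3LYP-D3(BJ)/def2-SVP, 6.9 kcal/mol at B3LYP-D3(BJ)/6-31G(d), 12.7 kcal/mol at B3LYP-D3(BJ)/def2-TZVP, 11.6 kcal/mol at PBE0-D3(BJ)/def2-TZVP and 13.4 kcal/mol at ωB97X-D/def2-SVP.

What separates the two sides of the arrow? The computed entry we start from is a reaction energy that comes to -28.9 kcal/mol between the separate, relaxed molecules of the two sides, in electronic energy at B3LYP-D3(BJ)/def2-SVP in the gas phase. Beside it we write a reaction energy that comes to -30.0 kcal/mol between the separate, relaxed molecules of the two sides, in electronic energy at B3LYP-D3(BJ)/6-31G(d)//B3LYP-D3(BJ)/def2-SVP in the gas phase. The next entry on the board is a reaction energy that comes to -22.2 kcal/mol between the separate, relaxed molecules of the two sides, in electronic energy at B3LYP-D3(BJ)/def2-TZVP//B3LYP-D3(BJ)/def2-SVP in the gas phase. Then comes a reaction energy that comes to -31.5 kcal/mol between the separate, relaxed molecules of the two sides, in electronic energy at PBE0-D3(BJ)/def2-TZVP//B3LYP-D3(BJ)/def2-SVP in the gas phase. We close the list with a reaction energy that comes to -35.6 kcal/mol between the separate, relaxed molecules of the two sides, in electronic energy at ωB97X-D/def2-SVP//B3LYP-D3(BJ)/def2-SVP in the gas phase.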